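Student: If a paper quotes one barrier for this cycloaddition, how far does that number depend on the level named beside it?

Tutor: Start with the molecules themselves. The diene `Cl/[CH:6]=[CH:8]/[CH:5]=[CH2:4]` carries a chlorine atom on C6, one end of its four-carbon chain, while the other end, C4, is a plain methylene carbon. The aldehyde `C1CC1[CH:7]=[O:3]` has a cyclopropyl ring on its carbonyl carbon C7, and O3 bears nothing else. In the product `Cl[C@H:6]1[CH:8]=[CH:5][CH2:4][C@@H:7](C2CC2)[O:3]1` the methylene end has joined the carbonyl carbon and the chlorinated end has joined the oxygen. Thus C4-C7 forms and C6-O3 forms. Inside the diene, C4-C5 drops to a single bond and C8-C6 drops to a single bond, while C5-C8 rises to a double bond. The carbonyl bond C7-O3 drops to a single bond. At the saddle point the reacting atoms form a ring of six atoms, and its shape is endo.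

The saddle point and the minima on both sides were optimised at B3LYP-D3(BJ)/def2-SVP, and each other level is a single point on those structures. What does each level make of the climb? What does it make of the reaction energy? And which way does each level shift the barrier against the geometry's own level?

A word on convention comes before any energy: barriers are counted from the separated molecules; unless something else is named they are given in electronic energy, in the gas phase, at B3LYP-D3(BJ)/def2-SVP.

As for the barriers, with the saddle point and the minima on both sides kept as optimised at B3LYP-D3(BJ)/def2-SVP, the barrier in electronic energy above the separated molecules in the gas phase comes to 23.8 kcal/mol at B3LYP-D3(BJ)/def2-SVP, 23.5 kcal/mol at B3LYP-D3(BJ)/6-31G(d), 21.2 kcal/mol at PBE0-D3(BJ)/def2-SVP, 26.5 kcal/mol at ωB97X-D/def2-SVP and 29.0 kcal/mol at ωB97X-D/def2-TZVP.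

Now the reaction energies, in the same order of levels. The geometry's own level yields a reaction energy of -27.4 kcal/mol in electronic energy between the separate, relaxed molecules of the two sides at B3LYP-D3(BJ)/def2-SVP in the gas phase. With the other basis set the calculation finds a reaction energy of -27.0 kcal/mol in electronic energy between the separate, relaxed molecules of the two sides at B3LYP-D3(BJ)/6-31G(d)//B3LYP-D3(BJ)/def2-SVP in the gas phase. Next comes a reaction energy of -35.1 kcal/mol in electronic energy between the separate, relaxed molecules of the two sides at PBE0-D3(BJ)/def2-SVP//B3LYP-D3(BJ)/def2-SVP in the gas phase. The fourth level has a reaction energy of -32.4 kcal/mol in electronic energy between the separate, relaxed molecules of the two sides at ωB97X-D/def2-SVP//B3LYP-D3(BJ)/def2-SVP in the gas phase, and the fifth has a reaction energy of -25.6 kcal/mol in electronic energy between the separate, relaxed molecules of the two sides at ωB97X-D/def2-TZVP//B3LYP-D3(BJ)/def2-SVP in the gas phase.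

That leaves the shifts in the barrier. Going from B3LYP-D3(BJ)/def2-SVP to B3LYP-D3(BJ)/6-31G(d)//B3LYP-D3(BJ)/def2-SVP, in electronic energy in the gas phase, moves the barrier, counted from the separated molecules, by 0.3 kcal/mol, which counts as about the same. Going from B3LYP-D3(BJ)/def2-SVP to PBE0-D3(BJ)/def2-SVP//B3LYP-D3(BJ)/def2-SVP, in electronic energy in the gas phase, lowers the barrier, counted from the separated molecules, by 2.5 kcal/mol. Going from B3LYP-D3(BJ)/def2-SVP to ωB97X-D/def2-SVP//B3LYP-D3(BJ)/def2-SVP, in electronic energy in the gas phase, raises the barrier, counted from the separated molecules, by 2.7 kcal/mol. Going from B3LYP-D3(BJ)/def2-SVP to ωB97X-D/def2-TZVP//B3LYP-D3(BJ)/def2-SVP, in electronic energy in the gas phase, raises the barrier, counted from the separated molecules, by 5.3 kcal/mol.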